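A: Read the groups off the left side of `C/[C:7](=[CH:8]\O)[CH2:3][N:2]=O>>C[C:7]1([N:2]=O)[CH:8](O)[CH2:3]1`. C7 carries a methyl group and stands double-bonded to C8, which carries a hydroxyl group. C3 is a methylene group between C7 and N2, and N2 is the nitrogen of the nitroso group.

B: And the right side?

A: A ring of three carbons. C7 holds the methyl group and the nitroso group, C8 holds the hydroxyl group, and C3 is the methylene group of the ring.

B: So which bonds have to change?

A: C3-C8 forms, C7-N2 forms, C3-N2 breaks, and C7-C8 drops to a single bond. C3 and C8 are both bonded to C7 on the left side, so C3-C8 closes the ring on C7. C7 and N2 are both bonded to C3, so the nitroso group passes from C3 to its neighbour C7.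

B: And the groups that stay in place?

A: The methyl group stays on C7 and the hydroxyl group stays on C8. The nitrogen-oxygen bond of the nitroso group stands on both sides as drawn, and so does the carbon-carbon bond that joins the methylene group to C7.

B: So C3 trades N2 for C8, and C7 takes up N2. Walk me along the path.

A: The level is B3LYP-D3(BJ)/def2-SVP in the gas phase and the energies are given in electronic energy, unless something else is named; a barrier is counted from the minimum at the reactant end of the path. By bond order is meant the Wiberg bond order in the IAO basis, by charge the IAO charge. Look at C7-N2, with C3-N2 and C3-C8 beside it: at 24% of the stretch of the path in which the bonds change the electronic energy at B3LYP-D3(BJ)/def2-SVP in the gas phase is 44.9 kcal/mol above the minimum at the reactant end of the path, with C3-C8 at 2.39 Å (bond order 0.02), C7-N2 at 1.89 Å (0.29), C3-N2 at 1.87 Å (0.75).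

B: Where does the transition state lie?

A: The transition state lies at 44% of the stretch of the path in which the bonds change. Judged by how far the bond changes have come at the transition state, 46% on average (under 40% early, over 60% late), the transition state is central; the per cent of the stretch says where it lies on the way, which is another measure. The calculation puts the climb to that saddle point at a 60.1 kcal/mol barrier in electronic energy above the minimum at the reactant end of the path at B3LYP-D3(BJ)/def2-SVP in the gas phase. Beside it stands a 68.5 kcal/mol barrier in electronic energy above the minimum at the reactant end of the path at ωB97M-V/def2-TZVP//B3LYP-D3(BJ)/def2-SVP in the gas phase.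

B: Do the bonds change together or one after the other?

A: Along the path C3-C8 lags behind C7-N2. For the two new bonds, C7-N2 is half changed at 37% of the stretch of the path in which the bonds change, and C3-C8 is half changed at 56% of that stretch.

B: Where do C3-C8 and C3-N2 stand past the transition state?

A: At 75% of the stretch of the path in which the bonds change the electronic energy at B3LYP-D3(BJ)/def2-SVP in the gas phase is 40.8 kcal/mol above the minimum at the reactant end of the path, with C3-C8 at 1.98 Å (bond order 0.73), C7-N2 at 1.49 Å (0.93), C3-N2 at 2.31 Å (0.11). The point at 75% of that stretch is not the path's end: its energy stands 34.7 kcal/mol above the minimum at the product end of the path. The calculation gives a reaction energy of 6.1 kcal/mol in electronic energy between the minima at the two ends of the path at B3LYP-D3(BJ)/def2-SVP in the gas phase.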